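`COC(=O)C[C@:4](C(C)C)([C:2](=[O:9])[O-:6])[N+:3](=[O:8])[O-:7]`

As drawn, the carbon C4 bears four groups: a carboxylate through C2, a nitro group through N3, an isopropyl group, and a methylene arm that ends in the ester group. The negative charge of the anion sits on the carboxylate oxygen O6. The reaction is `COC(=O)C[C@:4](C(C)C)([C:2](=[O:9])[O-:6])[N+:3](=[O:8])[O-:7]>>COC(=O)C[C:4](C(C)C)=[N+:3]([O-:8])[O-:7].[C:2](=[O:9])=[O:6]`.

As drawn, from left to right, this step is a loss of carbon dioxide from a nitroacetate anion.

The two sides of the drawing show what must change. On the right, C2-C4 is gone, C4-N3 is a double bond, N3-O8 is a single bond, and O6-C2 is a double bond in carbon dioxide.

The forecaster reasoned that the nitro group would take up the electron pair left on C4, and that the charge would spread over O7 and O8. It argued that the fragment left behind would be well stabilized. Carbon dioxide was expected to be a very stable fragment to release. Against this, a full bond would have to be lost. The carboxylate would also have to reorganize. The forecaster thought the spread charge would be somewhat less strongly solvated than the carboxylate charge. It pictured a transition state that would keep a stretched and largely intact carbon-carbon bond. Only partial charge transfer into the nitro group was expected there. For the whole step, the forecaster expected a downhill course in electronic energy. It reasoned that the stability of carbon dioxide and of the anion left behind would drive this.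

How high is the saddle point, and in what terms?

The setting, unless another is named: electronic energy, ωB97M-V/def2-TZVP//B3LYP-D3(BJ)/ma-def2-SVP (with p functions on hydrogen), a conductor-like polarizable continuum model of water, with a barrier measured from the reactant at its lowest located minimum; the geometries were optimised in that medium too.

The climb from the reactant comes out as an 18.2 kcal/mol barrier above the reactant at its lowest located minimum, in electronic energy at ωB97M-V/def2-TZVP//B3LYP-D3(BJ)/ma-def2-SVP (with p functions on hydrogen) in a conductor-like polarizable continuum model of water.

The blind forecast of 22.0 kcal/mol for the barrier in electronic energy above the reactant at its lowest located minimum at ωB97M-V/def2-TZVP//B3LYP-D3(BJ)/ma-def2-SVP (with p functions on hydrogen) in a conductor-like polarizable continuum model of water came out 3.8 kcal/mol too high.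

Bare electronic energy is only the start of a ladder of kinds of energy. Zero-point energy brings a 16.3 kcal/mol barrier above the reactant at its lowest located minimum, in electronic energy with zero-point energy at ωB97M-V/def2-TZVP//B3LYP-D3(BJ)/ma-def2-SVP (with p functions on hydrogen) in a conductor-like polarizable continuum model of water. The next rung, enthalpy, comes to a 16.6 kcal/mol barrier above the reactant at its lowest located minimum, in enthalpy at ωB97M-V/def2-TZVP//B3LYP-D3(BJ)/ma-def2-SVP (with p functions on hydrogen) in a conductor-like polarizable continuum model of water. Passing to harmonic free energy yields a 16.1 kcal/mol barrier above the reactant at its lowest located minimum, in free energy (harmonic, 1 atm) at ωB97M-V/def2-TZVP//B3LYP-D3(BJ)/ma-def2-SVP (with p functions on hydrogen) in a conductor-like polarizable continuum model of water.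

The treatment of low modes after Grimme gives each vibration an entropy between that of a harmonic oscillator and that of a free rotor, closer to the rotor the softer the vibration, while zero-point energy and enthalpy stay harmonic. With that treatment the saddle point has a 16.0 kcal/mol barrier above the reactant at its lowest located minimum, in free energy (low modes after Grimme, 1 atm) at ωB97M-V/def2-TZVP//B3LYP-D3(BJ)/ma-def2-SVP (with p functions on hydrogen) in a conductor-like polarizable continuum model of water. The other standard state gives a 16.1 kcal/mol barrier above the reactant at its lowest located minimum, in free energy (harmonic, 1 M) at ωB97M-V/def2-TZVP//B3LYP-D3(BJ)/ma-def2-SVP (with p functions on hydrogen) in a conductor-like polarizable continuum model of water, and with the low modes treated after Grimme it gives a 16.0 kcal/mol barrier above the reactant at its lowest located minimum, in free energy (low modes after Grimme, 1 M) at ωB97M-V/def2-TZVP//B3LYP-D3(BJ)/ma-def2-SVP (with p functions on hydrogen) in a conductor-like polarizable continuum model of water.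

The geometries can stay as they are while the method for the energy changes. The barrier in electronic energy above the reactant at its lowest located minimum in a conductor-like polarizable continuum model of water, always with the saddle point and the minima on both sides as optimised at B3LYP-D3(BJ)/ma-def2-SVP (with p functions on hydrogen), comes to 13.8 kcal/mol at B3LYP-D3(BJ)/ma-def2-SVP (with p functions on hydrogen), 11.9 kcal/mol at B3LYP-D3(BJ)/def2-TZVP, 17.1 kcal/mol at M06-2X/def2-TZVP and 18.2 kcal/mol at ωB97M-V/def2-TZVP.

The medium comes next. Going from the gas phase to a conductor-like polarizable continuum model of dichloromethane at B3LYP-D3(BJ)/ma-def2-SVP (with p functions on hydrogen), both on the geometries optimised in a conductor-like polarizable continuum model of water, in electronic energy, raises the barrier, counted from the reactant at its lowest located minimum, by 6.0 kcal/mol. Likewise, going from the gas phase to a conductor-like polarizable continuum model of acetonitrile at B3LYP-D3(BJ)/ma-def2-SVP (with p functions on hydrogen), both on the geometries optimised in a conductor-like polarizable continuum model of water, in electronic energy, raises the barrier, counted from the reactant at its lowest located minimum, by 6.6 kcal/mol. Finally, going from the gas phase to a conductor-like polarizable continuum model of water at B3LYP-D3(BJ)/ma-def2-SVP (with p functions on hydrogen), both on the geometries optimised in a conductor-like polarizable continuum model of water, in electronic energy, raises the barrier, counted from the reactant at its lowest located minimum, by 6.7 kcal/mol.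

That leaves the far side of the saddle point. The calculation finds a 9.2 kcal/mol reaction energy between the minima at the two ends of the path, in electronic energy at ωB97M-V/def2-TZVP//B3LYP-D3(BJ)/ma-def2-SVP (with p functions on hydrogen) in a conductor-like polarizable continuum model of water. The geometry's own level gives a 7.2 kcal/mol reaction energy between the minima at the two ends of the path, in electronic energy at B3LYP-D3(BJ)/ma-def2-SVP (with p functions on hydrogen) in a conductor-like polarizable continuum model of water. The products show a 12.8 kcal/mol reaction energy between the separate, relaxed molecules of the two sides, in electronic energy at ωB97M-V/def2-TZVP//B3LYP-D3(BJ)/ma-def2-SVP (with p functions on hydrogen) in a conductor-like polarizable continuum model of water.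

The blind forecast of -8.0 kcal/mol for the reaction energy in electronic energy between the separate, relaxed molecules of the two sides at ωB97M-V/def2-TZVP//B3LYP-D3(BJ)/ma-def2-SVP (with p functions on hydrogen) in a conductor-like polarizable continuum model of water came out 20.8 kcal/mol too low.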